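A: Begin with what the forecaster had in view: the drawn reactant `[H]/[N:8]=[CH:2]/C[CH:4](N)[OH:5]`, the drawn product `NCCC(N)=O`, the bonds that change, and the method to be used. It had no geometry and no energy from the calculation.

B: And what do the drawings alone say?

A: Two hydrogens move. H4 leaves C4 and ends on C2; H5 leaves O5 and ends on N8. The reacting atoms form a ring of six atoms at the saddle point. One carbon lies between C4 and C2 in the chain.

B: How did the forecaster reason toward a barrier?

A: The forecaster reasoned that H4 would have to cross between two carbons separated by only one atom. It expected a bent carbon-hydrogen-carbon arrangement that should cost energy. The forecaster thought that breaking a strong carbon-hydrogen bond should add to that cost. It also expected the amino nitrogen on C4 to push the departing hydrogen along, and it expected protonation of N8 to make C2 a readier acceptor. The forecaster concluded that the two transfers would assist each other.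

B: And the look of the saddle point?

A: The forecaster reasoned that a reaction releasing energy should not have a late saddle point. It expected both new bonds to be still stretched there. The forecaster thought that the transfer between oxygen and nitrogen would run in front of the carbon-to-carbon shift, so the new bond to carbon should be the longer of the two. Overall it guessed a central transition state.

B: Then the geometry. Where is H4 at the saddle point?

A: The optimised structure has C2-H4 measuring 1.80 Å at the transition state, beside C4-H4 measuring 1.40 Å. The forecast of 1.45 Å for C2-H4 was 0.35 Å too short.

B: And H5?

A: There the saddle point shows N8-H5 measuring 1.10 Å and O5-H5 measuring 1.52 Å. On that distance, the forecast of 1.30 Å for N8-H5 was 0.20 Å too long.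

B: Lengths are one gauge. How far have the bonds changed?

A: A convention is needed here: bond orders are Wiberg bond orders in the IAO basis and charges are IAO charges, at B3LYP-D3(BJ)/def2-SVP. For the hydrogen on its way to nitrogen, N8-H5 stands at 72% of its change in bond order at the transition state, and O5-H5 stands at 75% of its change in bond order. For the other hydrogen, C2-H4 stands at 27% of its change in bond order, and C4-H4 stands at 41% of its change in bond order.

B: What of the sequence of the two transfers?

A: Along the path N8-H5 changes before C2-H4, and along the path O5-H5 changes before C4-H4. Still, along the path the bonds change in one stage.

B: And the four bonds as a whole?

A: On average the four forming and breaking bonds stand at 54% of their change in bond order at the transition state. As to the position of the saddle point, the blind forecast that the transition state would be central holds: the saddle point is central.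

B: Which motion carries the system over the top?

A: The calculation finds a single imaginary frequency of 1268i cm-1, and of the stretching of the four forming and breaking bonds in the imaginary mode, C4-H4 makes up 59%.

B: Now the energies. On what footing?

A: Throughout, energies are given in electronic energy at ωB97M-V/def2-TZVP//B3LYP-D3(BJ)/def2-SVP in the gas phase, unless something else is named, and a barrier is counted from the minimum at the reactant end of the path. Across the step the computed change is a -25.3 kcal/mol reaction energy in electronic energy between the minima at the two ends of the path at ωB97M-V/def2-TZVP//B3LYP-D3(BJ)/def2-SVP in the gas phase.

B: How high is the climb?

A: The path passes over a barrier in electronic energy above the minimum at the reactant end of the path at ωB97M-V/def2-TZVP//B3LYP-D3(BJ)/def2-SVP in the gas phase that comes to 51.4 kcal/mol. The blind forecast of 38.0 kcal/mol for the barrier in electronic energy above the minimum at the reactant end of the path at ωB97M-V/def2-TZVP//B3LYP-D3(BJ)/def2-SVP in the gas phase was 13.4 kcal/mol too low.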